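In `N#C[c:9]1[cH:5][cH:7]o[cH:8]1.C[C:6](c1ncco1)=[S:3]>>C[C@:6]1(c2ncco2)[C@H:7]2O[C@H:8]([C:9](C#N)=[CH:5]2)[S:3]1`, which bonds have to be made and broken, and what does the calculation give for the barrier?

Two bonds have to be made, C7-C6 and C8-S3, and the double bond C6-S3 drops to a single bond. As drawn, from left to right, this step is a hetero-Diels-Alder reaction of a diene with a thiocarbonyl compound.

Let us take the two molecules in turn. The diene is `N#C[c:9]1[cH:5][cH:7]o[cH:8]1`, a furan in which C7 and C8 are the two carbons bonded to the ring oxygen, and each of them bears one hydrogen. C5 is bonded to C7 and also bears a hydrogen, while C9, between C5 and C8, carries the cyano group. The thiocarbonyl compound is `C[C:6](c1ncco1)=[S:3]`. Its carbon C6 is double-bonded to S3 and carries a methyl group and an oxazole ring, attached through the ring carbon that lies between the ring's nitrogen and oxygen.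

Within the furan, C7-C5 and C9-C8 each drop to a single bond, and C5-C9 rises to a double bond. The product, `C[C@@:6]1(c2ncco2)[S:3][C@@H:8]2O[C@H:7]1[CH:5]=[C:9]2C#N`, has a new ring through C6, S3, C8, C9, C5 and C7, with the former furan oxygen spanning C7 and C8. C6 now bears C7 and S3 beside its methyl group and oxazole ring, and C8 bears S3 beside its oxygen and hydrogen.

Electronic energies in the gas phase, barriers from the separated molecules; both levels on geometries from B3LYP-D3(BJ)/def2-SVP. At M06-2X/def2-TZVP this step's barrier is 13.4 kcal/mol, at ωB97M-V/def2-TZVP 12.6 kcal/mol: a move by -0.8 kcal/mol. The moves of 148 steps computed alike in its class have the median +0.6 kcal/mol; eight of ten moves range from -0.5 kcal/mol to +1.2 kcal/mol: this step lies under the lower end of that span. The allowance is larger than the size of the class's median move, +0.6 kcal/mol, and carries more weight; for a next step computed alike expect the barrier at ωB97M-V/def2-TZVP within 1.1 kcal/mol of its barrier at M06-2X/def2-TZVP plus the class's median: among the steps counted the allowance covered eight of ten or more. Taken as it is, this step's barrier at M06-2X/def2-TZVP misses the one at ωB97M-V/def2-TZVP by 0.8 kcal/mol; the class's median added gives a sum of 14.0 kcal/mol, 1.4 kcal/mol away: outside the allowance; for this one step adding the median widens the miss. The 148 steps counted do not include this step.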